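In the ether `C/[CH:1]=[CH:6]/[CH2:10][O:12][c:4]1[cH:5][cH:7][c:2](C2CC2)[cH:8][cH:3]1`, a methyl group sits on C1, the outer carbon of the C1-C6 double bond. C6 is joined to the methylene carbon C10, and C10 is bonded to the oxygen O12. O12 is attached to C4 of a benzene ring. Beside C4 stands C5, a ring carbon that bears a hydrogen. Along the chain from C1 to O12, the methyl group is the one substituent. The cyclopropyl group stands on C2, para to C4, with C7 between C2 and C5, while C3 and C8 complete the other side of the ring.

The reaction as drawn is `C/[CH:1]=[CH:6]/[CH2:10][O:12][c:4]1[cH:5][cH:7][c:2](C2CC2)[cH:8][cH:3]1>>C[C@H:1]([CH:6]=[CH2:10])[C@H:5]1[C:4](=[O:12])[CH:3]=[CH:8][C:2](C2CC2)=[CH:7]1`. C5-C1 forms and O12-C10 breaks. C4-O12 rises to a double bond, and C10-C6 rises to a double bond. C6-C1 drops to a single bond, C5-C4 drops to a single bond and C5-C7 drops to a single bond, while C7-C2 rises to a double bond. In the drawn product, O12 is a carbonyl oxygen on C4, and C10 is the methylene end of a terminal alkene. C5 is now a saturated ring carbon bonded to C1, C4, C7 and a hydrogen.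

Both paths make and break these same bonds. They go by different names. The six atoms C1, C6, C10, O12, C4 and C5 form a ring at the transition state, and that ring lies roughly as in the chair form of cyclohexane on one path and roughly as in the boat form on the other. The chair path leads to `[CH2:10]=[CH:6][C@@H:1](C)[C@@H:5]1[CH:7]=[C:2](C2CC2)[CH:8]=[CH:3][C:4]1=[O:12]` and the boat path to `[CH2:10]=[CH:6][C@@H:1](C)[C@H:5]1[CH:7]=[C:2](C2CC2)C=C[C:4]1=[O:12]`, two products that differ in the drawn configuration at C5.

From the structures alone the forecaster reasoned that a boat would suffer eclipsing between the forming carbon-carbon bond and the ring. The forecaster thought that the terminal alkene carbon would meet the ring face in a flagpole-like contact in the boat. The forecaster expected that the methyl group on C1 would add a further penalty to the boat. The forecaster argued that the rigid, flat ring would shrink the usual margin between chair and boat. The forecaster expected that the chair path would have the lower barrier, and it guessed a definite size for the gap between the two.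

Energies are given in electronic energy at ωB97M-V/def2-TZVP//B3LYP-D3(BJ)/def2-SVP in the gas phase and a barrier is counted from the reactant at its lowest located minimum, unless something else is named. Concerning the order of the paths, the blind forecast that the chair path would have the lower barrier holds: the barrier in electronic energy above the reactant at its lowest located minimum at ωB97M-V/def2-TZVP//B3LYP-D3(BJ)/def2-SVP in the gas phase on the boat path, 42.5 kcal/mol, is higher than that on the chair path, 39.5 kcal/mol. On the size of the separation, the blind forecast of 3.0 kcal/mol for the gap by which the chair path would lie below the other, both barriers taken in electronic energy above the reactant at its lowest located minimum at ωB97M-V/def2-TZVP//B3LYP-D3(BJ)/def2-SVP in the gas phase, came out exactly right, which counts as a hit.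

The chair path is favoured over the boat path, of the paths computed, and the barrier in electronic energy above the reactant at its lowest located minimum at ωB97M-V/def2-TZVP//B3LYP-D3(BJ)/def2-SVP in the gas phase of the chair path lies 3.0 kcal/mol below that of the boat path. For a second pair of barriers, the barrier in electronic energy above the reactant at its lowest located minimum at B3LYP-D3(BJ)/def2-SVP in the gas phase on the chair path, 33.4 kcal/mol, is lower than that on the boat path, 35.3 kcal/mol. The products come next: the reaction energy in electronic energy between the reactant and the product, each at its lowest located minimum at ωB97M-V/def2-TZVP//B3LYP-D3(BJ)/def2-SVP in the gas phase on the boat path, 10.1 kcal/mol, and that on the chair path, 10.3 kcal/mol, are about the same.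

Geometry is the remaining question: what does each saddle point look like? For the progress of the bonds, bond orders are Wiberg bond orders in the IAO basis, at B3LYP-D3(BJ)/def2-SVP.

Take the chair path now. Its saddle point has C5-C1 at 2.23 Å and O12-C10 at 2.21 Å at the chair transition state. At the chair transition state, O12-C10 is further along than C5-C1. The same structure shows a synchronicity of 0.68 at the chair transition state. The two forming and breaking bonds have made 57% of their change in bond order on average at the chair transition state.

Now the boat path, with the same two bonds in view. Its saddle point has C5-C1 at 2.31 Å and O12-C10 at 2.35 Å at the boat transition state. At the boat transition state, C5-C1 is less advanced than O12-C10. This structure shows a synchronicity of 0.60 at the boat transition state. The two forming and breaking bonds have made 58% of their change in bond order on average at the boat transition state.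

How do the two saddle points compare, bond by bond? C5-C1 at the boat transition state, 2.31 Å, is longer than that bond at the chair transition state, 2.23 Å, and O12-C10 at the chair transition state, 2.21 Å, is shorter than that bond at the boat transition state, 2.35 Å. The synchronicity at the boat transition state, 0.60, is smaller than that at the chair transition state, 0.68. The mean share of their change in bond order that the two forming and breaking bonds have made at the boat transition state, 58%, and that at the chair transition state, 57%, are about the same. As for the place of the saddle point along each path, the transition state is central in both paths.

Does the O12-C10 distance at the transition state go along with the barrier here?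

In this pair the lower barrier in electronic energy above the reactant at its lowest located minimum at ωB97M-V/def2-TZVP//B3LYP-D3(BJ)/def2-SVP in the gas phase goes with the shorter O12-C10 distance at the transition state.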